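Question: for the step `C[CH:4](C)[S:6][S@@:2](C#N)=[O:7]>>C[C:4](C)=[S:6].N#C[S:2][OH:7]`, what barrier does each level of theory assign to its saddle point, and how far does each value lie from the value at the level of the geometry?

The ring in which the bonds change at the saddle point has five atoms: H4, C4, S6, S2 and O7. In the reactant, C4 bears two methyl groups and H4 and is joined to S6; S6 is joined to S2, which carries the cyano group and O7. H4 passes from C4 to O7: H4-O7 forms, while H4-C4 and S6-S2 break. C4-S6 rises to a double bond, and S2-O7 drops to a single bond. As drawn, from left to right, this step is a syn elimination of a thiosulfinate over five centres, giving a thiocarbonyl compound and a sulfenic acid.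

The saddle point and the minima on both sides were optimised at B3LYP-D3(BJ)/def2-SVP in the gas phase, and every other level is a single point on those geometries. What does each level give for the barrier, and what for the reaction energy? Unless something else is named, an energy here is an electronic energy at B3LYP-D3(BJ)/def2-SVP in the gas phase and a barrier is counted from the reactant at its lowest located minimum.

The geometry's own level gives a 14.6 kcal/mol barrier at B3LYP-D3(BJ)/def2-SVP in the gas phase, in electronic energy, above the reactant at its lowest located minimum. The first single point yields an 18.5 kcal/mol barrier at B3LYP/6-31G(d)//B3LYP-D3(BJ)/def2-SVP in the gas phase, in electronic energy, above the reactant at its lowest located minimum. Next in line stands a 23.3 kcal/mol barrier at B3LYP-D3(BJ)/def2-TZVP//B3LYP-D3(BJ)/def2-SVP in the gas phase, in electronic energy, above the reactant at its lowest located minimum. The fourth level assigns this saddle point a 15.4 kcal/mol barrier at PBE0-D3(BJ)/def2-SVP//B3LYP-D3(BJ)/def2-SVP in the gas phase, in electronic energy, above the reactant at its lowest located minimum. The last entry is a 24.3 kcal/mol barrier at PBE0-D3(BJ)/def2-TZVP//B3LYP-D3(BJ)/def2-SVP in the gas phase, in electronic energy, above the reactant at its lowest located minimum.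

Now the two sides of the step, the thiocarbonyl compound and the sulfenic acid against the reactant. The geometry's own level delivers a 1.5 kcal/mol reaction energy at B3LYP-D3(BJ)/def2-SVP in the gas phase, in electronic energy, between the separate, relaxed molecules of the two sides. The first single point brings a -2.3 kcal/mol reaction energy at B3LYP/6-31G(d)//B3LYP-D3(BJ)/def2-SVP in the gas phase, in electronic energy, between the separate, relaxed molecules of the two sides. Next stands a 9.7 kcal/mol reaction energy at B3LYP-D3(BJ)/def2-TZVP//B3LYP-D3(BJ)/def2-SVP in the gas phase, in electronic energy, between the separate, relaxed molecules of the two sides. The fourth level gives a 3.7 kcal/mol reaction energy at PBE0-D3(BJ)/def2-SVP//B3LYP-D3(BJ)/def2-SVP in the gas phase, in electronic energy, between the separate, relaxed molecules of the two sides. The series closes with a 12.7 kcal/mol reaction energy at PBE0-D3(BJ)/def2-TZVP//B3LYP-D3(BJ)/def2-SVP in the gas phase, in electronic energy, between the separate, relaxed molecules of the two sides.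

How far does each barrier lie from the value at the level of the geometry? The levels keep the same order here. To begin with, going from B3LYP-D3(BJ)/def2-SVP to B3LYP/6-31G(d)//B3LYP-D3(BJ)/def2-SVP, in electronic energy in the gas phase, raises the barrier, counted from the reactant at its lowest located minimum, by 3.9 kcal/mol. For the next level, going from B3LYP-D3(BJ)/def2-SVP to B3LYP-D3(BJ)/def2-TZVP//B3LYP-D3(BJ)/def2-SVP, in electronic energy in the gas phase, raises the barrier, counted from the reactant at its lowest located minimum, by 8.7 kcal/mol. One level on, going from B3LYP-D3(BJ)/def2-SVP to PBE0-D3(BJ)/def2-SVP//B3LYP-D3(BJ)/def2-SVP, in electronic energy in the gas phase, moves the barrier, counted from the reactant at its lowest located minimum, by 0.8 kcal/mol: the two values count as about the same. Finally, going from B3LYP-D3(BJ)/def2-SVP to PBE0-D3(BJ)/def2-TZVP//B3LYP-D3(BJ)/def2-SVP, in electronic energy in the gas phase, raises the barrier, counted from the reactant at its lowest located minimum, by 9.7 kcal/mol.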